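`[CH:3]#[N+:8][O-:7].C/[CH:2]=[N:1]/c1ccccc1`

The bonds to make are C3-N1 and O7-C2, and the reaction as drawn is `[CH:3]#[N+:8][O-:7].C/[CH:2]=[N:1]/c1ccccc1>>C[C@@H:2]1[O:7][N:8]=[CH:3][N:1]1c1ccccc1`. As drawn, from left to right, this step is a 1,3-dipolar cycloaddition of a nitrile oxide to an imine. The nitrile oxide `[CH:3]#[N+:8][O-:7]` is a chain of three heavy atoms: C3 carries one hydrogen and a triple bond to N8, N8 carries the formal plus charge, and O7 at the other end carries the formal minus charge. The imine `C/[CH:2]=[N:1]/c1ccccc1` has its double bond between N1 and C2; C2 carries a methyl group and a hydrogen, and N1 carries a phenyl group. The new bond C3-N1 joins the carbon end of the nitrile oxide to the imine nitrogen, and the new bond O7-C2 joins its oxygen end to the imine carbon. N1-C2 drops to a single bond. C3-N8, triple in the nitrile oxide, is drawn double in the product, and both formal charges are gone. The product `C[C@@H:2]1[O:7][N:8]=[CH:3][N:1]1c1ccccc1` is a neutral five-membered ring of C2, O7, N8, C3 and N1. In it, C2 is a stereocentre bearing the methyl group, a hydrogen, O7 and N1, and it is drawn as one configuration. A solvent model enters by single points alone, on the geometries optimised in the gas phase; the barriers told here are electronic energies, all at B3LYP-D3(BJ)/def2-SVP; barriers are heights above the separated molecules. From the gas phase to a conductor-like polarizable continuum model of toluene this step's barrier goes from 8.0 kcal/mol to 9.2 kcal/mol, a shift of +1.2 kcal/mol with the change of medium. Taking the 73 counted steps of the class together, eight of ten shifts lie from +0.4 kcal/mol to +1.7 kcal/mol, around a median of +1.1 kcal/mol; this step is one of the counted; it lies within that span. Turning to a further step of this class, the barrier in the gas phase plus 1.1 kcal/mol serves as the estimate of the one in the conductor-like model of toluene; the margin on that is 0.7 kcal/mol, the span's greatest distance from the median; the margin takes up the spread of the shift: how near a continuum model comes to a real solvent is another matter; at 0.7 kcal/mol the margin is over half of the median's 1.1 kcal/mol: the rule says which way the barrier shifts rather than how far. This step's barrier by the rule is 8.0 kcal/mol plus 1.1 kcal/mol, which is 9.1 kcal/mol, while the conductor-like model of toluene gives 9.2 kcal/mol, so that 0.1 kcal/mol lies between the two, inside the margin; without the 1.1 kcal/mol of the rule the gap is 1.2 kcal/mol.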